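Which bonds change in the step `C/[N+:8]([CH2-:4])=[CH:5]/[C:7](C)=O.CCO[C:9]#[CH:3]>>CCO[C:9]1=[CH:3][C@H:5]([C:7](C)=O)[N:8](C)[CH2:4]1`, and how far is its barrier corrected between two kinds of energy? In the first molecule, C4 is a methylene end with a formal negative charge, bonded to N8. N8 bears a formal positive charge and a methyl group, and it is double-bonded to C5. C5 carries one hydrogen and an acetyl group, whose carbonyl carbon is C7. In the second molecule, C3 and C9 are the two ends of a carbon-carbon triple bond: C3 is a terminal carbon with one hydrogen, and C9 bears an ethoxy group through its oxygen. As drawn, from left to right, this step is a 1,3-dipolar cycloaddition of an azomethine ylide to an alkyne. Two bonds form: C5-C3 links the acetyl-bearing carbon to the hydrogen-bearing end of the alkyne, and C4-C9 links the methylene end to the ethoxy-bearing carbon. C3-C9, triple in the alkyne, is a double bond in the product, and the double bond between N8 and C5 is a single bond there. The product carries no formal charge. It is a five-membered ring with one nitrogen, with the ethoxy-bearing double bond inside the ring and a new stereocentre at C5. Both barriers start from the separated molecules; B3LYP-D3(BJ)/def2-SVP is the level of geometries, harmonic frequencies and energies alike; the gases are ideal, 1 atm each, 298.15 K; in this class two molecules meet at the saddle point. To the electronic barrier are added the changes in zero-point energy and thermal enthalpy and the entropy term, which is minus the temperature times the change in entropy. +12.9 kcal/mol: that is the correction of this step, whose barrier is 2.9 kcal/mol in electronic energy and 15.8 kcal/mol in free energy. By itself the entropy term is +12.5 kcal/mol: two molecules that moved freely are one unit at the saddle point, and that motion is now vibration. With 209 of the class's steps counted the median correction is +13.2 kcal/mol; four in five range from +11.9 kcal/mol to +15.4 kcal/mol; the step told here lies inside that range. Add 13.2 kcal/mol to a further step's electronic barrier to estimate its barrier in free energy; of the class's counted steps at least four in five lay within the margin, 2.2 kcal/mol. Checked on this step itself: 16.1 kcal/mol from the rule, 15.8 kcal/mol from the calculation, a distance of 0.3 kcal/mol, inside the margin.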